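The forecaster could see the two drawn molecules, the product and the list of bonds that change. It could see no energy, no length and no bond order from any calculation. The whole step, with labels on the reacting atoms, is `Fc1c(F)c(F)c([C:4]([CH:9]=[C:3]=[O:5])=[O:6])c(F)c1F.C[CH:1]=[O:2]>>C[C@@H:1]1[O:6][C:4](c2c(F)c(F)c(F)c(F)c2F)=[CH:9][C:3](=[O:5])[O:2]1`. To fix the names, partner A is `[O:5]=[C:3]=[CH:9][C:4](=[O:6])c1c(F)c(F)c(F)c(F)c1F`, which bears C3, C4, O5, O6 and C9, and partner B is `C[CH:1]=[O:2]`, which bears C1 and O2. In partner A a pentafluorophenyl ring sits on the carbonyl carbon C4, C4 is joined to C9, and C9 is joined to the ketene carbon C3, which carries O5. Partner B is an aldehyde with a methyl group on C1. In the product a six-membered ring has closed. Two new bonds make it: O6-C1 forms and C3-O2 forms. Along the way, as drawn, C4-C9 rises to a double bond, while O6-C4 drops to a single bond, C9-C3 drops to a single bond and C1-O2 drops to a single bond.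

From these structures the forecaster reasoned that C3 is a strongly electrophilic carbon, made hungrier still by the fluorinated ring. It thought the aldehyde oxygen the best nucleophile on offer. The bond from O2 to C3 was therefore expected to be fairly tight at the saddle point. The forecaster judged the acyl oxygen a weaker nucleophile and the aldehyde carbon a less willing target, so the contact from O6 to C1 should still be long there. For the barrier, the forecaster argued that so activated a ketene, closing the ring through lone pairs, should need a low climb for a cycloaddition. It reasoned also that trading a cumulene for a stable ring with a new ester group should release energy, so that the transition state would come early, with both new bonds still longer than in the product.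

Now to the optimised saddle point, beginning with geometry. It was located with a single imaginary frequency of 100i cm-1. The contact between the acyl oxygen and the aldehyde carbon appears as O6-C1 measuring 2.36 Å at the transition state, against O6-C1 measuring 1.43 Å at the product end of the path. On that distance, the blind forecast of 2.30 Å for O6-C1 at the transition state was 0.06 Å too short, which counts as a hit. The other new bond shows up as C3-O2 measuring 2.08 Å, and the finished ring has C3-O2 measuring 1.38 Å at the product end of the path. The blind forecast of 1.85 Å for C3-O2 at the transition state was 0.23 Å too short.

Lengths are one way to describe the ring closure; bond orders are another. A word on terms: by bond order is meant the Wiberg bond order in the IAO basis, by charge the IAO charge, at B3LYP-D3(BJ)/def2-SVP. Counted that way, O6-C1 stands at 8% of its change in bond order at the transition state, and C3-O2 stands at 21% of its change in bond order. For the pair, the two forming bonds have made 15% of their change in bond order on average. As to where the saddle point lies along the path, the blind forecast that the transition state would be early holds: the saddle point is early.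

What remains is the energy. For the convention, the level is ωB97M-V/def2-TZVP//B3LYP-D3(BJ)/def2-SVP in the gas phase and the energies are given in electronic energy, unless something else is named; a barrier is counted from the separated molecules. The ring closure comes with a reaction energy of -32.3 kcal/mol in electronic energy between the separate, relaxed molecules of the two sides at ωB97M-V/def2-TZVP//B3LYP-D3(BJ)/def2-SVP in the gas phase. At the geometry level alone the calculation finds a barrier of -3.4 kcal/mol in electronic energy above the separated molecules at B3LYP-D3(BJ)/def2-SVP in the gas phase. Splitting that number into its parts, the 12.0 kcal/mol of electronic energy to distort partner A, the 0.8 kcal/mol of electronic energy to distort partner B and the electronic interaction energy of -16.2 kcal/mol between them add up to the barrier of -3.4 kcal/mol in electronic energy above the separated molecules at B3LYP-D3(BJ)/def2-SVP in the gas phase. With the energy refined on the same geometry, the climb comes out as a barrier of 1.3 kcal/mol in electronic energy above the separated molecules at ωB97M-V/def2-TZVP//B3LYP-D3(BJ)/def2-SVP in the gas phase. Against this figure, the blind forecast of 12.0 kcal/mol for the barrier in electronic energy above the separated molecules at ωB97M-V/def2-TZVP//B3LYP-D3(BJ)/def2-SVP in the gas phase was 10.7 kcal/mol too high.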